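`O[CH:2]=[O:8].N[N:9]=[O:3]`

Two bonds to make: N9-O8 and O3-C2. Nothing breaks outright: N9-O3 drops to a single bond, and C2-O8 drops to a single bond. The partners are `[O:8]=[CH:2]O`, where C2 holds O8 by a double bond and also carries a hydroxyl group, and `N[N:9]=[O:3]`, where N9 holds O3 by a double bond and also carries an amino group. Each doubly bound oxygen takes a new bond to the other partner's central atom, O8 to N9 and O3 to C2, and the product `N[N:9]1[O:3][CH:2](O)[O:8]1` has N9, O3, C2 and O8 joined in a ring. The hydroxyl group stays on C2 and the amino group stays on N9.

At the saddle point the reacting atoms form a ring of four atoms. That saddle point and the minima on both sides were optimised at B3LYP-D3(BJ)/def2-SVP, and every other level in these notes is a single point on those geometries. Two things to pin down for later: how high is the barrier, and by how much does the number differ from level to level?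

For everything below, energies are given in electronic energy at B3LYP-D3(BJ)/def2-SVP in the gas phase, unless something else is named, and a barrier is counted from the separated molecules. For this saddle point the calculation gives a 54.5 kcal/mol barrier in electronic energy above the separated molecules at B3LYP-D3(BJ)/def2-SVP in the gas phase.

Now the single points on the same structures. The first yields a 56.7 kcal/mol barrier in electronic energy above the separated molecules at M06-2X/def2-TZVP//B3LYP-D3(BJ)/def2-SVP in the gas phase. In electronic energy in the gas phase, the change from B3LYP-D3(BJ)/def2-SVP to M06-2X/def2-TZVP//B3LYP-D3(BJ)/def2-SVP raises the barrier, counted from the separated molecules, by 2.2 kcal/mol.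

The second single point yields a 55.7 kcal/mol barrier in electronic energy above the separated molecules at ωB97M-V/def2-TZVP//B3LYP-D3(BJ)/def2-SVP in the gas phase. In electronic energy in the gas phase, the change from B3LYP-D3(BJ)/def2-SVP to ωB97M-V/def2-TZVP//B3LYP-D3(BJ)/def2-SVP raises the barrier, counted from the separated molecules, by 1.3 kcal/mol.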